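What happens to the bonds in `CCOc1ccccc1[C:4]1=[CH:1][C:3](=[O:8])[C:5](=[O:10])[O:7]1>>CCOc1ccccc1[C:4]([CH:1]=[C:3]=[O:8])=[O:7].[C-:5]#[O+:10]`, and what does its barrier come to in two kinds of calculation?

Start with the bonds: two have to break, O7-C5 and C5-C3, and no pair of atoms that was apart in the reactant becomes bonded. As drawn, from left to right, this step is a loss of carbon monoxide from a furan-2,3-dione to an alpha-oxoketene.

The reactant is a five-membered ring of O7, C4, C1, C3 and C5, with one oxygen and four carbons. C3 and C5 stand next to each other, and each carries a carbonyl oxygen: O8 on C3 and O10 on C5. C5 is also joined to the ring oxygen O7, which makes it the carbonyl carbon of a cyclic ester, while C3 is a ketone carbon. C4 and C1 share the double bond of the ring. C1 bears one hydrogen. C4 is bonded to O7 and bears the aryl group, a phenyl ring with an ethoxy group on the carbon next to the point of attachment.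

Breaking O7-C5 and C5-C3 opens the ring and releases C5 with O10 attached. This is carbon monoxide, with C5-O10 drawn as a triple bond, a formal negative charge on C5 and a formal positive charge on O10. The other product, `CCOc1ccccc1[C:4](=[O:7])[CH:1]=[C:3]=[O:8]`, is an open chain. O7-C4 rises to a double bond, giving a ketone on the carbon that bears the aryl group. C1-C4 drops to a single bond and C3-C1 rises to a double bond, and C3, with O8 on it, is now the ketene carbon.

Both barriers are electronic energies in the gas phase, counted from the reactant at its lowest located minimum, on geometries from B3LYP-D3(BJ)/def2-SVP. At B3LYP/def2-SVP this step's barrier is 31.2 kcal/mol, at B3LYP-D3(BJ)/def2-SVP 30.9 kcal/mol: a move by -0.3 kcal/mol. The 219 steps of its class computed alike show -0.5 kcal/mol in the median for that change, eight of ten between -1.0 kcal/mol and -0.2 kcal/mol: this step lies inside that span. A small median move, -0.5 kcal/mol: on a next step of this class computed alike allow for 0.5 kcal/mol around the barrier at B3LYP/def2-SVP with the median added: so near the sum came to the barrier at B3LYP-D3(BJ)/def2-SVP in eight of ten or more of these steps. Held against this step: the sum, 30.7 kcal/mol, lies 0.2 kcal/mol from the barrier at B3LYP-D3(BJ)/def2-SVP, 30.9 kcal/mol: inside the allowance.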